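Let us start from the drawing, and here is the reaction: `C=[C:7](N)[O:9]C.C[CH2:4][OH:3]>>C[CH:4]=[O:3].C[OH:9].C=[CH:7]N`.

On the left you have two molecules. In the first, C7 carries three things: an amino group, a methylene end joined to it by a double bond, and the oxygen O9, which in turn bears a methyl group. In the second, C4 carries a methyl group, the hydrogen H4 and the oxygen O3, and O3 bears the hydrogen H3. So one molecule offers two hydrogens on neighbouring atoms, and the other offers a carbon and an oxygen bonded to each other.

What has to happen? Compare the two sides of the arrow. H4 leaves C4 and ends up on C7, so H4-C7 is a new bond and C4-H4 is lost. H3 leaves O3 and ends up on O9, so H3-O9 is a new bond and O3-H3 is lost. C7-O9 breaks as well, and C4-O3 rises to a double bond. You can count two bonds that form and three that break. At the transition state the reacting atoms form a ring of six atoms: C7, H4, C4, O3, H3 and O9.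

Two questions are open. Where on the path does the transition state lie? And do these bonds change together or one after the other?

Let us walk the path from the reactant end. What follows is electronic energy at B3LYP-D3(BJ)/def2-SVP in the gas phase wherever nothing else is named, with each barrier counted from the complex of the two partners. By bond order is meant the Wiberg bond order in the IAO basis. Keep your eye on three distances: H4 to C7, H3 to O9, and the C7-O9 bond itself.

At 25% of the stretch of the path in which the bonds change the electronic energy at B3LYP-D3(BJ)/def2-SVP in the gas phase is 55.4 kcal/mol above the complex of the two partners, with H4-C7 at 1.89 Å (bond order 0.05), H3-O9 at 1.58 Å (0.15), C4-H4 at 1.10 Å (0.89), O3-H3 at 0.99 Å (0.73), C7-O9 at 1.83 Å (0.64).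

Now go on to the top of the climb. Where is it? The transition state comes at 57% of the stretch of the path in which the bonds change, and judged by how far the bond changes have come, the transition state is central. The climb comes out as a 73.8 kcal/mol barrier in electronic energy above the complex of the two partners at B3LYP-D3(BJ)/def2-SVP in the gas phase, set beside an 81.9 kcal/mol barrier in electronic energy above the complex of the two partners at ωB97M-V/def2-TZVP//B3LYP-D3(BJ)/def2-SVP in the gas phase.

What do the bonds look like at that saddle point? H4-C7, H3-O9, C4-H4 and O3-H3 are about equally far along at the transition state, and C7-O9 is further along than H4-C7 at the transition state.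

And the sequence along the whole stretch? C7-O9 is half changed at 36% of the stretch of the path in which the bonds change, and H4-C7 is half changed at 63% of that stretch. Along the path H4-C7 lags behind C7-O9, and along the path C7-O9 changes before H3-O9. What about the new bond to H3, set beside the other bonds of the hydrogens? Along the path H3-O9 and H4-C7 change together, and along the path H3-O9 and O3-H3 change together. How many stages does that make? The path runs in one stage.

Now look at the far side of the saddle: the two new bonds to hydrogen, the two old ones, and what stands of C7-O9.

At 99% of the stretch of the path in which the bonds change the electronic energy at B3LYP-D3(BJ)/def2-SVP in the gas phase is 38.2 kcal/mol above the complex of the two partners, with H4-C7 at 1.10 Å (bond order 0.85), H3-O9 at 0.97 Å (0.77), C4-H4 at 1.72 Å (0.08), O3-H3 at 1.67 Å (0.10), C7-O9 at 2.44 Å (0.04). The point at 99% of that stretch is not the path's end: its energy stands 31.9 kcal/mol above the minimum at the product end of the path. The calculation finds a 6.3 kcal/mol reaction energy in electronic energy between the minima at the two ends of the path at B3LYP-D3(BJ)/def2-SVP in the gas phase.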